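The groups around the reacting atoms can be read directly from the two structures. In `[CH:7]#[N+:5][CH2-:2]`, a chain of three heavy atoms, C7 carries one hydrogen and is triply bonded to N5. N5 carries the positive formal charge and is singly bonded to C2, a methylene end with the negative formal charge. The two ends of this chain bear hydrogen alone. In `CC(C)C(=O)[CH:6]=[CH2:1]`, a ketone, the carbonyl carbon is bonded to an isopropyl group on one side and to C6 on the other. C6 bears one hydrogen and is doubly bonded to C1, a terminal methylene carbon. Of the four carbons that react, C6 alone carries a substituent other than hydrogen, and that substituent is the carbonyl group; the isopropyl group stands on the carbonyl carbon, one atom away from C6.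

The two ends of the chain join the two carbons of the double bond. The new bond C7-C6 forms between the end that carries one hydrogen and the carbon that carries the carbonyl group. The new bond C2-C1 forms between the two methylene carbons, and C6-C1 drops to a single bond. The product `CC(C)C(=O)[C@H:6]1[CH:7]=[N:5][CH2:2][CH2:1]1` holds a five-membered ring. Around that ring lie C6, C7, N5, C2 and C1. The formal charges of the chain are gone, and the ring holds one carbon-nitrogen double bond, at C7 and N5. C7 keeps its hydrogen, while C2 and C1 are now neighbouring ring methylene groups. C6 is a stereocentre of the ring, with one hydrogen and the carbonyl group on it, and the isopropyl group remains attached to that carbonyl carbon outside the ring.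

As drawn, this reaction is a 1,3-dipolar cycloaddition of a nitrile ylide to an alkene; a card of that class is counted over 36 such reactions that we have computed ourselves, each with a path that joins its two ends; all of them are computed here along the path that bonds the substituted carbon of the alkene to the nitrile carbon of the dipole, and pair a nitrile ylide with a 1,1-disubstituted alkene or a monosubstituted alkene. The level is ωB97M-V/def2-TZVP//B3LYP-D3(BJ)/def2-SVP in the gas phase, the energies are electronic, and a barrier counts from the separated molecules. On the card the middle eight tenths of the barriers run from 0.2 kcal/mol to 10.2 kcal/mol, around a median of 4.7 kcal/mol. With each member left out in turn, the median of the others misses its barrier by 3.7 kcal/mol on the mean and comes within two kcal/mol for 22% of them. The card's estimate for this reaction, made without it, comes to 4.9 kcal/mol. The calculation gives a barrier of 0.3 kcal/mol. Among the card's barriers this one lies at the lower edge of the span that holds eight of ten. At 4.6 kcal/mol too high, the estimate's miss is larger than the card's mean error of 3.7 kcal/mol. At the saddle point, C7-C6: between 2.39 Å and 2.56 Å in eight of ten of the card's reactions, 2.48 Å by the card's estimate, 2.54 Å in the calculation; C2-C1: between 2.36 Å and 2.51 Å in eight of ten of the card's reactions, 2.44 Å by the card's estimate, 2.36 Å in the calculation. As judged by how far its bonds have changed, the saddle point is early.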